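Start with the groups you can read off the drawing, on and next to the reacting atoms: `C/[CH:2]=[N:5]/N.C[N:7](N)[CH3:1]>>C[CH:2]([N:5](N)[CH3:1])[N:7](C)N`. What is called its class here: steps of two public data sets, computed anew, whose bonds form, break and change in order between the same elements and in the same pattern as this one's. What do you have on the left? One molecule is the hydrazone of acetaldehyde. Its carbon C2 carries a methyl group and a hydrogen and stands in a double bond to N5, and N5 carries an amino group. The other molecule is a hydrazine with both of its methyl groups on one nitrogen: N7 carries the methyl carbon C1, a second methyl group and an amino group. Is anything charged? Each structure is drawn neutral, with no formal charge on any atom.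

Which atoms react? Four of them: C2 and N5 from the hydrazone, N7 and C1 from the hydrazine. Now ask what happens to their bonds. Two bonds form and one breaks. N7-C2 forms, and this bond joins the two molecules. C1-N7 breaks, C1-N5 forms, and C2-N5 drops to a single bond. What do you get at the saddle point? There the reacting atoms form a ring of four atoms: C2, N5, C1 and N7.

How many molecules stand on the right? One. In it C2 bears both nitrogens beside its methyl group and its hydrogen, N5 now bears the methyl carbon C1, and N7 bears a single methyl group. The two amino groups stay where they are drawn, each on its own nitrogen.

Counted from the separated molecules: electronic energies, gas phase, geometries from B3LYP-D3(BJ)/def2-SVP throughout. -1.0 kcal/mol: by so much this step's barrier moves from M06-2X/def2-TZVP, 75.9 kcal/mol, to ωB97M-V/def2-TZVP, 74.9 kcal/mol. Of its class 106 steps are computed alike: for them that move has a median of -0.8 kcal/mol, and eight of ten lie between -1.7 kcal/mol and 0.0 kcal/mol: this step lies inside that span. For a next step of this class computed alike: add the class's median to the barrier at M06-2X/def2-TZVP and allow for 0.9 kcal/mol: in eight of ten or more of these steps the sum lay that near the barrier at ωB97M-V/def2-TZVP. For this step too the sum came within the allowance: 75.1 kcal/mol, 0.2 kcal/mol from its barrier at ωB97M-V/def2-TZVP; without the median added the miss is 1.0 kcal/mol; this step is itself among the 106 steps counted.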